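`CC(C)/[CH:5]=[S+:6]/[O-:8].C1CC([CH:4]=[CH2:2])C1`

The ring where the bonds change has five atoms at the saddle point: C5, S6, O8, C2 and C4, in the endo arrangement. Notes to self, starting from the reaction as drawn: `CC(C)/[CH:5]=[S+:6]/[O-:8].C1CC([CH:4]=[CH2:2])C1>>CC(C)[C@@H:5]1[S:6][O:8][CH2:2][C@@H:4]1C1CCC1`.

Left partner: C5 carries one hydrogen and an isopropyl group and is double-bonded to S6. S6 bears a formal positive charge, and O8, joined to S6 by a single bond, bears a formal negative charge. That makes a chain of three heavy atoms in the order C5, S6, O8, and C5 and O8 are its two ends.

Right partner: a cyclobutane ring carrying a vinyl group. C4 is the alkene carbon attached to that ring, and C2 is the methylene end. The cyclobutane ring is drawn unchanged on the product side, where it hangs on C4.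

Now read the product. C5 is bonded to C4, and O8 is bonded to C2, so C5-C4 and O8-C2 are the two new bonds. Note the direction of addition: the substituted alkene carbon C4 ends up on the carbon end of the chain, and the methylene end C2 ends up on the oxygen end. C5-S6 drops to a single bond, and C4-C2 drops to a single bond. S6-O8 is drawn single on both sides, and the formal charges on S6 and O8 are gone from the product. The product is a saturated ring of five atoms, running S6, O8, C2, C4, C5, with S6 bonded only to C5 and O8. The isopropyl group stays on C5 and the cyclobutyl group on C4, so the two substituents stand on neighbouring ring carbons, and both of these carbons are stereocentres as drawn. All of these changes belong to the same step.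

No structure was relaxed in a solvent: each number there rests on single points at the gas-phase geometries and is set against the gas phase; energies are electronic, at B3LYP-D3(BJ)/def2-SVP, the barrier counted from the complex of the two partners; 0.5 kcal/mol or less counts as about the same. For this step the calculation finds a barrier of 18.6 kcal/mol in the gas phase. The conductor-like model raises the barrier by 0.6 kcal/mol in acetonitrile and raises it by 0.3 kcal/mol in toluene: the second counts as about the same as in the gas phase. SMD raises the barrier by 0.3 kcal/mol in acetonitrile and raises it by 0.1 kcal/mol in toluene: both count as about the same as in the gas phase. The conductor-like model and SMD lie within 0.5 kcal/mol of each other in the barrier, for each solvent. By charge is meant the IAO charge. The labelled atoms are C5, S6 and O8 of the left partner and C4 and C2 of the alkene: C5-C4 and O8-C2 form, C5-S6 and C4-C2 drop to single bonds, and S6-O8 is drawn single on both sides. At the transition state the labelled atoms bear 0.49 e less charge, signs aside, than at the reactant end of the path. Of every 100 steps computed alike whose labelled atoms bear over 0.10 e less charge, signs aside, at the transition state, acetonitrile in the conductor-like model lowers the barrier in 31, leaves it about the same in 36 and raises it in 33: this step is one of the 33 with the higher barrier; in SMD acetonitrile leaves this step's barrier about the same. The def2-SVP basis is too small for the bonds of oxidised sulfur. B3LYP-D3(BJ)/def2-SVP puts this step's gas-phase barrier too low: on the same geometries ωB97M-V/def2-TZVP gives 26.1 kcal/mol.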